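The bonds to be made and broken can be read by their atom labels from the reaction as drawn: `C/[N:5]=[N+:1](\C)[N-:2]C(=O)C(F)(F)F.O=[N+]([O-])[CH:6]=[CH2:7]>>C[N:5]1[N:1](C)[N:2](C(=O)C(F)(F)F)[C@@H:6]([N+](=O)[O-])[CH2:7]1`. The step drawn here, read from left to right, is a 1,3-dipolar cycloaddition of an azimine to an alkene. Two bonds have to be made: N5-C7 and N2-C6. Neither molecule loses an atom, and nothing is broken outright: N5-N1 drops to a single bond and C7-C6 drops to a single bond. N1-N2 is drawn single on both sides of the arrow.

The three-nitrogen molecule is `C/[N:5]=[N+:1](\C)[N-:2]C(=O)C(F)(F)F`, a chain of N5, N1 and N2 with N5 double-bonded to N1. N1 carries the formal plus charge and N2 the formal minus charge. N5 and N1 each bear a methyl group, and N2 bears a trifluoroacetyl group, attached through its carbonyl carbon. The other molecule is `O=[N+]([O-])[CH:6]=[CH2:7]`, a two-carbon alkene: C6 bears the nitro group and one hydrogen, and C7 is the methylene end with two hydrogens.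

The two ends of the nitrogen chain pair with the two alkene carbons in one particular way: N5, with its methyl group, joins C7, the methylene end, and N2, with its trifluoroacetyl group, joins C6, the carbon with the nitro group. At the saddle point the reacting atoms N5, N1, N2, C6 and C7 form a ring of five atoms, and that transition state is endo.

The product, `C[N:5]1[N:1](C)[N:2](C(=O)C(F)(F)F)[C@@H:6]([N+](=O)[O-])[CH2:7]1`, has a new five-membered ring of three nitrogens and two carbons, with only single bonds in the ring. The formal charges on N1 and N2 are gone, the nitro group keeps its own, and C6 is now a stereocentre, drawn with one configuration.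

Geometries from B3LYP-D3(BJ)/def2-SVP; on them electronic energies in the gas phase, barriers from the complex of the two partners. The two molecules first bind to a complex that lies 13.0 kcal/mol below them at B3LYP-D3(BJ)/def2-SVP; the saddle point lies above that complex and 2.0 kcal/mol below the separated molecules: hence the barriers here count from the complex. One caution: in a basis of this size each partner borrows the other's basis functions once the two are close, which lowers the complex and the transition state by a few kcal/mol against the separated molecules (basis-set superposition). This step's barrier is 11.0 kcal/mol at B3LYP-D3(BJ)/def2-SVP and 15.5 kcal/mol at ωB97M-V/def2-TZVP: it moves by +4.5 kcal/mol. Over 186 steps of the class, computed alike, that change has a median of +4.7 kcal/mol; its middle eight tenths run from +2.8 kcal/mol to +6.3 kcal/mol: this step lies inside that span. The barrier at B3LYP-D3(BJ)/def2-SVP with the class's median added came within 1.9 kcal/mol of the barrier at ωB97M-V/def2-TZVP in eight of ten or more of these steps: allow for as much on a next step of the class. This step's own sum, 15.7 kcal/mol, misses its barrier at ωB97M-V/def2-TZVP by 0.2 kcal/mol: within the allowance; taken as it is, the barrier at B3LYP-D3(BJ)/def2-SVP misses that at ωB97M-V/def2-TZVP by 4.5 kcal/mol; this step is itself among the 186 steps counted.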